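The question is which bonds change in the step `C[CH:7]([C-:6]=[NH2+:9])[C:4](=O)O>>C/[CH:7]=[C:6](\[C:4](=O)O)[NH2:9]`, what barrier the calculation gives for it, and what allowance that leaves for a next step of its class?

In `C[CH:7]([C-:6]=[NH2+:9])[C:4](=O)O`, C7 carries a methyl group, one hydrogen and the carboxylic acid group, whose carbon is C4; its neighbour C6 bears no hydrogen, carries a formal negative charge and is double-bonded to N9, which carries a formal positive charge and two hydrogens. In this step a carbon-carbon bond forms, a carbon-carbon bond breaks, a carbon-carbon single bond becomes a double bond and a carbon-nitrogen double bond becomes a single bond; the steps of its class, steps that start from one molecule, taken from a public data set and computed anew, all share this pattern of bonds between the same elements. The sorting looks at the changing bonds and at which of them share an atom, at nothing beyond in the molecule; the members hold up to 10 non-hydrogen atoms.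

The reactant is one neutral open-chain molecule with opposite formal charges on the adjacent atoms C6 and N9. Its carboxylic acid group changes its point of attachment across one bond of the chain: C4-C7 breaks and C4-C6 forms. In the same step, C6-C7 rises to a double bond and C6-N9 drops to a single bond. At the saddle point three of the four labelled atoms form a ring, and the other labelled atom lies outside it. In `C/[CH:7]=[C:6](/[NH2:9])[C:4](=O)O`, C6 bears the amino group and the carboxylic acid group, C7 bears the methyl group and its hydrogen, and neither atom carries a formal charge.

On geometries from B3LYP-D3(BJ)/def2-SVP throughout: electronic energies in the gas phase, with barriers from the minimum at the reactant end of the path. Between B3LYP/def2-SVP and B3LYP-D3(BJ)/def2-SVP this step's barrier moves by +0.5 kcal/mol: from 28.6 kcal/mol to 29.1 kcal/mol. Among the 137 steps of its class computed alike the median move is +0.2 kcal/mol; between -0.4 kcal/mol and +0.6 kcal/mol lie eight of ten: this step lies inside that span. The class's median move is small, +0.2 kcal/mol, so it is the allowance that counts; for a next step of this class computed alike, add the class's median to its barrier at B3LYP/def2-SVP and allow 0.6 kcal/mol either way for the barrier at B3LYP-D3(BJ)/def2-SVP: in the class itself that held for eight of ten or more of the steps. If nothing is added, this step's barrier at B3LYP/def2-SVP is 0.5 kcal/mol off the one at B3LYP-D3(BJ)/def2-SVP; adding the median gives 28.8 kcal/mol and leaves 0.3 kcal/mol: within the allowance. The 137 steps counted include this step.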